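Question: for the fragmentation `[H]/N=[C:5](/[NH2:8])[CH2:2]C(C)(N)N>>CC(N)(N)[CH3:2].N=[C:5]=[NH:8]`, what do the drawn structures suggest about the barrier, the two bonds to the moving hydrogen and the position of the transition state, and what does the calculation give for each?

The forecaster reasoned that this is a four-centre fragmentation in which H8 goes from the amino nitrogen N8 to the methylene carbon C2. It reasoned that the ring of reacting atoms is small and awkward for such a transfer. The forecaster argued that C2 has no lone pair to offer the hydrogen until its bond to C5 is largely gone. Eliminations through such a ring were expected to be very costly. The neighbouring carbon with its two amino groups was expected to give only slight help to any negative charge that might build up on C2. From these points the forecaster concluded that the barrier would be very high.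

For the geometry, the forecaster assumed that the hydrogen would sit between nitrogen and carbon. It expected H8 to be noticeably detached from N8 and still somewhat removed from C2. The forecaster argued that a forming bond from carbon to hydrogen is by nature the longer of the two. With the heavy-atom bond expected to be strongly stretched and the hydrogen expected to be well away from nitrogen, the forecaster judged that the transition state would be late.

What the structures themselves show is this. In the reactant `[H]/N=[C:5](/[NH2:8])[CH2:2]C(C)(N)N`, C5 carries the imino nitrogen, the amino nitrogen N8 and the methylene carbon C2. In the products `CC(N)(N)[CH3:2]` and `N=[C:5]=[NH:8]`, C2 has become part of a methyl group and C5 has two nitrogen neighbours. Between these pictures C2-H8 forms, while N8-H8 breaks and C2-C5 breaks. The reacting atoms C2, C5, N8 and H8 form a ring of four atoms at the transition state.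

Bond orders (Wiberg, IAO basis) and IAO charges are ours, at B3LYP-D3(BJ)/def2-SVP on the geometries of the RGD1 data set. The saddle point and the energies are that set's own: electronic energies at B3LYP-D3/TZVP in the gas phase, each side as the set optimised it, each molecule on its own. The set assigned the saddle point to this reaction with a trained classifier, and it reports no path followed from it at a DFT level.

The hydrogen comes up for inspection at once. The optimised saddle point has C2-H8 measuring 1.41 Å at the transition state. On that distance, the forecast of 1.45 Å for C2-H8 came out 0.04 Å too long, which counts as a hit. The other bond to the hydrogen appears with N8-H8 measuring 1.29 Å. The forecast of 1.32 Å for N8-H8 came out 0.03 Å too long, which counts as a hit. The carbon-carbon bond of the ring is found with C2-C5 measuring 2.11 Å.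

Bond orders tell how much of each bond is present in this picture. The computed values are a C2-H8 bond order of 0.34, an N8-H8 bond order of 0.40 and a C2-C5 bond order of 0.36. The fourth edge of the ring has a C5-N8 bond order of 1.50. As shares of the change between reactant and products: C2-H8 has made 35% of its change in bond order, N8-H8 has made 54% of its change in bond order, and C2-C5 has made 63% of its change in bond order. For the two bonds at C2, at the transition state, C2-C5 is further along than C2-H8. Over the whole set, the three forming and breaking bonds have made 51% of their change in bond order on average at the transition state, and the calculation assigns a synchronicity of 0.84 at the transition state. Regarding the position of the saddle point, the blind forecast that the transition state would be late does not hold: the saddle point is central.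

The energies remain. Between the two sides lies a 21.2 kcal/mol reaction energy. The way back has a 75.6 kcal/mol reverse barrier above the separate products. In the forward direction the data set has a 96.8 kcal/mol barrier above the reactant. For this last quantity, the blind forecast of 82.0 kcal/mol for the barrier came out 14.8 kcal/mol too low.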